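Start at the reactant end of the path, where no bond has started to change. Two separate molecules stand there, and the reaction as drawn takes them to one: `O=[C:3]=[CH:1]Br.CCOC[CH:9]=[O:5]>>CCOC[C@H:9]1[C@H:1](Br)[C:3](=O)[O:5]1`

The step drawn here, read from left to right, is a [2+2] cycloaddition of a ketene with a carbonyl compound to a beta-lactone.

What is each molecule? The ketene, `O=[C:3]=[CH:1]Br`, is bromoketene. Its backbone is a chain of oxygen, C3 and C1, with C3 joined by a double bond to each neighbour. C3 carries no further group. C1 carries a bromine atom and one hydrogen. The carbonyl compound, `CCOC[CH:9]=[O:5]`, is an aldehyde, ethoxyacetaldehyde. C9 is its carbonyl carbon and O5 its carbonyl oxygen. C9 bears one hydrogen and a methylene group, and that methylene group carries an ethoxy group. The ether oxygen stands two bonds away from C9.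

Which bonds change? Two bonds form, both between the two molecules. C1-C9 forms and joins the bromine-bearing carbon of the ketene to the aldehyde carbon. C3-O5 forms and joins the central carbon of the ketene to the aldehyde oxygen. No bond is marked as breaking. Instead, two double bonds give way in order: C1-C3 drops to a single bond, and C9-O5 drops to a single bond. The double bond from C3 to the oxygen of the ketene stands on both sides of the reaction.

What does the product look like? The product, `CCOC[C@@H:9]1[O:5][C:3](=O)[C@H:1]1Br`, holds a four-membered ring. Going round it, one passes C1, C3, O5 and C9, and then returns to C1.

What do these atoms carry at the end? C3 is the carbonyl carbon of the lactone, with its oxygen outside the ring. O5 is the ring oxygen, bonded to C3 and C9. C1 still bears the bromine atom and its hydrogen. C9 still bears its hydrogen and the ethoxymethyl group. The bromine atom and the ethoxymethyl group therefore stand on neighbouring ring carbons, and the product is drawn with a defined configuration at both of these carbons.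

How far a bond has come means the share that it has made of its change in Wiberg bond order between the path's two ends; energies are electronic, at B3LYP-D3(BJ)/def2-SVP, in the gas phase, counted from the complex of the two partners. The barrier comes to 20.3 kcal/mol, the reaction energy to -29.1 kcal/mol. The saddle point has C1-C9 at 2.33 Å (bond order 0.28) and C3-O5 at 1.77 Å (bond order 0.44).

There the two forming bonds have come 35% of their way on the mean; in its class, 342 steps computed alike, the median is 34% and eight of ten lie between 29% and 41%: this step lies inside that span. Cut in two at their median reaction energy, -30.7 kcal/mol, these steps part so: the more downhill half has its saddle points at a median of 32%, the other half at 36%: 4 points apart, the more downhill half the less far along, but step by step the tie is weak (a correlation of +0.33 between reaction energy and progress; under +0.50): in this class the two halves do not part clearly; this step is of the less downhill half. Three classes, computed alike and ordered by their median reaction energies, each with that median and, behind it, the median of how far the bonds have come at its saddle points: 233 steps of the kind a 1,3-dipolar cycloaddition of a diazo compound to an alkyne: -44.0 kcal/mol, 27%; this step's own class, 342 steps: -30.7 kcal/mol, 34%; 44 steps of the kind a loss of carbon dioxide from a 1,3,4-oxathiazol-2-one to a nitrile sulfide: +8.6 kcal/mol, 62%. A next step of this step's class has 7 points to allow for around the class's median: eight of ten or more of its steps keep within that.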